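`COC(=O)c1cc[c:5]([O:6]/[C:8](C)=[N:4]/C)cc1`

C5-N4 has to be made and C5-O6 has to be broken on the way from left to right in `COC(=O)c1cc[c:5]([O:6]/[C:8](C)=[N:4]/C)cc1>>COC(=O)c1cc[c:5]([N:4](C)[C:8](C)=[O:6])cc1`. As drawn, from left to right, this step is a Chapman rearrangement.

What is the starting molecule? `C/[N:4]=[C:8](\C)[O:6][c:5]1ccc(C(=O)OC)cc1` is one neutral molecule with one benzene ring. The ring carbon C5 bears O6, and the ring carbon opposite C5 bears a methyl ester group. O6 joins the ring to C8. C8 bears a methyl group and a double bond to N4, and N4 bears a methyl group of its own. The chain from the ring runs C5, O6, C8, N4, so N4 stands three bonds from C5 in the reactant.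

What changes at C5? On the left its partner outside the ring is O6; on the right that partner is N4. C5 keeps its two ring neighbours. One bond forms and one bond breaks here, and both of them end at this same ring carbon.

What happens along the chain between O6 and N4? O6-C8 rises to a double bond. C8-N4 drops to a single bond. These two bonds stay in place as links between the same atoms, and only their orders change.

What is new in the product? `COC(=O)c1cc[c:5]([N:4](C)[C:8](C)=[O:6])cc1` has the new bond C5-N4. N4 now bears the ring, its methyl group and C8, and C8 now bears a double bond to O6 beside its methyl group, which makes an amide group. O6 now has C8 as its one partner.

What stands outside the change? The ester group and the other five ring carbons have the same connections on both sides. Both sides are neutral and hold the same atoms, so reactant and product are isomers.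

B3LYP-D3(BJ)/def2-SVP for energies, geometries and harmonic frequencies alike, an ideal gas at 298.15 K and 1 atm; in this class one molecule passes through the saddle point, and barriers count from the reactant at its lowest located minimum. A Gibbs free energy of activation adds to the electronic barrier the changes in zero-point energy, thermal enthalpy and, times minus the temperature, entropy. A correction of -0.5 kcal/mol leads from 37.4 kcal/mol in electronic energy to 36.9 kcal/mol in free energy. Over 127 counted reactions of the class: a median of -1.0 kcal/mol, -1.7 kcal/mol to -0.5 kcal/mol for four in five; here it lies at the upper end of that range. Taking 1.0 kcal/mol off the electronic barrier of each of these reactions gave the one in free energy to within 0.7 kcal/mol in at least four cases in five: the margin to keep. For this reaction the median correction gives 36.4 kcal/mol, the computed barrier 36.9 kcal/mol: a gap of 0.5 kcal/mol, inside the margin.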